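`Fc1c(F)c(F)c([C:8]#[N+:5][CH2-:4])c(F)c1F.Fc1cc(F)cc([C:1]#[N:9])c1`

Which bonds have to be made and broken when this nitrile ylide meets this nitrile, and what stands at the reacting atoms?

C8-C1 and C4-N9 are the two bonds to make in the reaction `Fc1c(F)c(F)c([C:8]#[N+:5][CH2-:4])c(F)c1F.Fc1cc(F)cc([C:1]#[N:9])c1>>Fc1cc(F)cc([C:1]2=[N:9][CH2:4][N:5]=[C:8]2c2c(F)c(F)c(F)c(F)c2F)c1`. The step drawn here, read from left to right, is a 1,3-dipolar cycloaddition of a nitrile ylide to a cyano group.

The ylide is a chain of three atoms: C8, N5 and C4. C8 carries a phenyl ring with five fluorines and is joined to N5 by a triple bond. N5 bears the formal positive charge and also holds C4, a methylene end with the formal negative charge. The nitrile partner brings C1 and N9, joined by a triple bond, and C1 carries a phenyl ring with fluorines at its two meta positions. C8-C1 joins the two aryl-bearing carbons, one from each molecule. C4-N9 joins the methylene end of the ylide to the nitrile nitrogen. These two new bonds close a five-membered ring of C1, N9, C4, N5 and C8. The drawing has no bond to break. C1-N9 is a triple bond in the nitrile and a double bond in the product. C8 and N5 are also joined by a double bond in the product, which carries no formal charges as drawn. C4, now a methylene group in the ring, stands between the two nitrogens N5 and N9.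

The geometries are those optimised in the gas phase, and a solvent model enters by single-point energies on them; the barriers told here are electronic energies, all at B3LYP-D3(BJ)/def2-SVP; every barrier is taken from the separated molecules. This step's barrier stands at 3.1 kcal/mol in the gas phase and at 5.1 kcal/mol in a conductor-like polarizable continuum model of acetonitrile: a change of +2.0 kcal/mol. Taking the 34 counted steps of the class together, the shifts centre on a median of +2.0 kcal/mol, with eight of ten inside +0.4 kcal/mol to +3.8 kcal/mol; this step belongs to those counted and lies within that span. If a further step of this class is in question, to get the barrier in the conductor-like model of acetonitrile, add 2.0 kcal/mol to the one in the gas phase; the margin that goes with the estimate is 1.8 kcal/mol, the farthest that the span runs from its median; that margin is on the change of medium alone; with 1.8 kcal/mol of margin on 2.0 kcal/mol, eight cases of ten share the sign of the shift, while its size runs from +0.4 kcal/mol to +3.8 kcal/mol: which way is settled, how far is not. Put to this step, the rule gives 3.1 kcal/mol plus 2.0 kcal/mol, or 5.1 kcal/mol: to the tenth the barrier computed in the conductor-like model of acetonitrile; had nothing been added, 2.0 kcal/mol would lie between the two.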